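The ring in which the bonds change consists, at the transition state, of five reacting atoms, and they belong to the step `COC(=O)[C:1](C#N)=[N+:3]=[N-:4].O=[N+]([O-])[CH:8]=[CH2:2]>>COC(=O)[C@:1]1(C#N)[N:3]=[N:4][C@H:8]([N+](=O)[O-])[CH2:2]1`. Three of these atoms come from the diazo compound. C1 is the diazo carbon and carries a methyl ester group and a cyano group; N3 is the central nitrogen, with the formal positive charge; N4 is the terminal nitrogen, with the formal negative charge. The other two atoms come from nitroethene: C8 carries the nitro group and one hydrogen, and C2 is the methylene end. Reading the labels across the arrow gives the connections. C1-C2 forms at the carbon end of the diazo unit. N4-C8 forms at its nitrogen end. Two new bonds thus form in the same step, and the drawn product contains a five-membered ring running C1, N3, N4, C8, C2 and back to C1. C1-N3 drops to a single bond, and C2-C8 drops to a single bond. N3-N4 is drawn as a double bond on both sides of the arrow. The formal charges on N3 and N4 are gone in the product, where the two nitrogens form a neutral azo unit between C1 and C8. C1 keeps its ester and cyano groups and is now a ring carbon with no hydrogen. C8 keeps its nitro group and its hydrogen, so the nitro group stands on the ring carbon bonded to N4. The methylene carbon C2 lies between C1 and C8. C1 and C8 are both stereocentres in the product, and the drawing gives each a defined configuration. What remains open is how high the barrier of this step is.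

No structure was relaxed in a solvent: each number there rests on single points at the gas-phase geometries and is set against the gas phase; energies are electronic, at B3LYP-D3(BJ)/def2-SVP, the barrier counted from the complex of the two partners; 0.5 kcal/mol or less counts as about the same. The calculation finds a barrier of 21.1 kcal/mol in the gas phase. Acetonitrile lowers the barrier by 0.5 kcal/mol in the conductor-like model and lowers it by 1.5 kcal/mol in SMD: the first counts as about the same as in the gas phase. Toluene lowers the barrier by 0.2 kcal/mol in the conductor-like model and lowers it by 0.8 kcal/mol in SMD: the first counts as about the same as in the gas phase. Between the two solvents in the conductor-like model the barrier differs by 0.3 kcal/mol, which counts as about the same. Charges are IAO charges. The labelled atoms are C1, N3 and N4 of the diazo unit and C2 and C8 of the alkene as drawn: at them C1-C2 and N4-C8 form, and C1-N3 and C2-C8 change in bond order, while N3-N4 changes only in its computed order. At the transition state the labelled atoms bear 0.18 e less charge, signs aside, than at the reactant end of the path. Take 100 steps computed alike whose labelled atoms bear over 0.10 e less charge, signs aside, at the transition state: acetonitrile in the conductor-like model lowers the barrier in 31 of them, leaves it about the same in 35 and raises it in 34; this step is among the 35 with about the same barrier; in SMD acetonitrile lowers this step's barrier.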